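I read the drawing before I look at any energy. In `C[CH:9](C)[C@@H:2](N)[CH2:3][CH:6]=O`, C2 carries the amino group and is bonded to C9, the middle carbon of an isopropyl group. Next to C2 sits C3, a plain methylene, and C3 is bonded to C6, the aldehyde carbon. The step as drawn is `C[CH:9](C)[C@@H:2](N)[CH2:3][CH:6]=O>>N[CH:2]=[CH2:3].C[CH:9](C)[CH:6]=O`.

The drawing demands three changes of connection. C2-C9 breaks and C3-C6 breaks. C9-C6 forms, and this new bond puts the isopropyl group on the aldehyde carbon. C2-C3 rises to a double bond. One molecule becomes two: `C=CN`, with the amino group on the new double bond, and `CC(C)C=O`, where the aldehyde carbon has kept its oxygen and now carries the isopropyl group.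

The saddle point for this step and the minima on both sides were optimised at B3LYP-D3(BJ)/def2-SVP. At that saddle point the reacting atoms C2, C3, C6 and C9 form a ring of four atoms. Every other level here is a single point on those same geometries.

Someone planning a synthesis has plain questions at this stage. How high is the barrier? What is the reaction energy? How far does each number differ from one level to the next?

To start with the geometry's own level: unless something else is named, an energy here is an electronic energy at B3LYP-D3(BJ)/def2-SVP in the gas phase, and a barrier is counted from the minimum at the reactant end of the path. The step faces a barrier in electronic energy above the minimum at the reactant end of the path at B3LYP-D3(BJ)/def2-SVP in the gas phase that comes to 70.2 kcal/mol. Across the whole step, the calculation has a reaction energy of 10.6 kcal/mol in electronic energy between the minima at the two ends of the path at B3LYP-D3(BJ)/def2-SVP in the gas phase.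

Keeping the basis set, I turn to B3LYP/def2-SVP. The saddle point there stands at a barrier in electronic energy above the minimum at the reactant end of the path at B3LYP/def2-SVP//B3LYP-D3(BJ)/def2-SVP in the gas phase that comes to 71.0 kcal/mol. The two ends of the step are separated by a reaction energy of 8.3 kcal/mol in electronic energy between the minima at the two ends of the path at B3LYP/def2-SVP//B3LYP-D3(BJ)/def2-SVP in the gas phase. In electronic energy in the gas phase, the change from B3LYP-D3(BJ)/def2-SVP to B3LYP/def2-SVP//B3LYP-D3(BJ)/def2-SVP moves the barrier, counted from the minimum at the reactant end of the path, by 0.8 kcal/mol, which counts as about the same.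

Then comes M06-2X/def2-TZVP, another functional with another basis set. On the same structures the step now faces a barrier in electronic energy above the minimum at the reactant end of the path at M06-2X/def2-TZVP//B3LYP-D3(BJ)/def2-SVP in the gas phase that comes to 75.5 kcal/mol. The two ends are separated by a reaction energy of 12.5 kcal/mol in electronic energy between the minima at the two ends of the path at M06-2X/def2-TZVP//B3LYP-D3(BJ)/def2-SVP in the gas phase. Set beside the geometry's own level, in electronic energy in the gas phase, the change from B3LYP-D3(BJ)/def2-SVP to M06-2X/def2-TZVP//B3LYP-D3(BJ)/def2-SVP raises the barrier, counted from the minimum at the reactant end of the path, by 5.3 kcal/mol.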